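Bonds to make, bonds to break: you read them off the drawing, `C#C[CH2:8][N:7]=[C:1](C)[CH3:2]>>C#C[CH:8]=[N+:7]=[C-:1]C.[CH4:2]`. In this step a carbon-hydrogen bond forms, a carbon-carbon bond breaks, a carbon-hydrogen bond breaks and a carbon-nitrogen single bond becomes a double bond; the steps of its class, steps that start from one molecule, taken from two public data sets and computed anew, all share this pattern of bonds between the same elements. The class takes in which changing bonds share an atom and leaves out all else in a structure; in size the members go up to 10 non-hydrogen atoms.

Now take the labels one by one. C2-H8 is the bond you have to make; C2-C1 and C8-H8 are the two you have to break. What is the starting molecule? It is `C#C[CH2:8][N:7]=[C:1](C)[CH3:2]`, an open-chain imine. N7 carries a double bond to C1 and a single bond to C8. C1 bears two methyl groups, and C2 is the carbon of one of them. C8 is a methylene carbon: it bears H8, a second hydrogen and an ethynyl group. Which atom receives H8? C2 does, and with C2-C1 broken, that carbon and its four hydrogens are the methane `C`. And what is the other product? It is `C#C[CH:8]=[N+:7]=[C-:1]C`. C8-N7 rises to a double bond, which gives N7 double bonds on both sides and a formal positive charge. C1 now bears a formal negative charge and one methyl group, and C8 bears one hydrogen beside the ethynyl group.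

Measured from the minimum at the reactant end of the path, the two barriers share one level, B3LYP-D3(BJ)/def2-SVP, which also gave geometries and harmonic frequencies; the gas counts as ideal, 1 atm, 298.15 K; in this class one molecule passes through the saddle point. To the electronic barrier are added the changes in zero-point energy and thermal enthalpy and the entropy term, which is minus the temperature times the change in entropy. For this step the calculation gives 80.0 kcal/mol in electronic energy and 73.4 kcal/mol in free energy: its correction is -6.6 kcal/mol. A lone molecule gives up neither its translation nor much of its rotation on the way up, so the entropy term stays small: -1.4 kcal/mol. In the 69 steps counted for this class the median correction is -6.3 kcal/mol, four in five from -7.3 kcal/mol to -4.1 kcal/mol; this step's correction lies inside that range. For a further step of the class: its electronic barrier less 6.3 kcal/mol, margin 2.2 kcal/mol: enough in at least four of five counted steps. On this step the rule predicts 73.7 kcal/mol, the calculation finds 73.4 kcal/mol, 0.3 kcal/mol away, inside the margin. B3LYP-D3(BJ)/def2-SVP puts this step's electronic barrier too low: on the same geometries ωB97M-V/def2-TZVP gives 88.0 kcal/mol.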